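Which bonds have to be made and broken in `COC(=O)N[C:3](/[CH:9]=[CH:1]/COC[CH:7]=[CH2:8])=[CH2:5]>>COC(=O)N[C:3]1=[CH:9][C@@H:1]2COC[C@@H:7]2[CH2:8][CH2:5]1`? Read the labels with me. Two bonds form: C1-C7 forms, and C5-C8 forms. No bond breaks outright in the drawing. The rest is a shift of double bonds: C1-C9 drops to a single bond, C3-C5 drops to a single bond, C7-C8 drops to a single bond, and C9-C3 rises to a double bond. What holds the reacting ends in one molecule? C1 and C7 are joined by a tether of three atoms with the oxygen in the middle. And what do you get at the end? The product has a six-membered carbon ring fused to a five-membered ring that holds the oxygen, and the carbamate nitrogen stays on its carbon, now part of the new double bond.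

The step drawn here, read from left to right, is an intramolecular Diels-Alder reaction. At the saddle point the ring fusion is cis.

Now, you will hear "the barrier" of this step quoted as several numbers. How high is it? Counted from where? With which method? Let us begin by fixing the setting, unless another is named: electronic energy, ωB97M-V/def2-TZVP//B3LYP-D3(BJ)/def2-SVP, the gas phase, with a barrier measured from the reactant at its lowest located minimum. The climb to the saddle point then comes out as a 25.5 kcal/mol barrier in electronic energy above the reactant at its lowest located minimum at ωB97M-V/def2-TZVP//B3LYP-D3(BJ)/def2-SVP in the gas phase.

Where does the count start? You have one molecule here, so no separated partners enter the count. Start from the minimum at the reactant end of the path, and the same saddle point stands at a 23.2 kcal/mol barrier in electronic energy above the minimum at the reactant end of the path at ωB97M-V/def2-TZVP//B3LYP-D3(BJ)/def2-SVP in the gas phase.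

What about the level of theory? Level after level on the same structures (the saddle point and the minima on both sides, from B3LYP-D3(BJ)/def2-SVP), the barrier in electronic energy above the reactant at its lowest located minimum in the gas phase reads 20.5 kcal/mol at B3LYP-D3(BJ)/def2-SVP, 22.5 kcal/mol at B3LYP-D3(BJ)/def2-TZVP, 22.4 kcal/mol at M06-2X/6-31G(d), 24.4 kcal/mol at ωB97X-D/def2-SVP and 25.5 kcal/mol at ωB97M-V/def2-TZVP. Take the shifts one by one: with B3LYP-D3(BJ)/def2-SVP as the reference, B3LYP-D3(BJ)/def2-TZVP//B3LYP-D3(BJ)/def2-SVP gives a barrier, counted from the reactant at its lowest located minimum, that is 2.0 kcal/mol higher, in electronic energy in the gas phase. Next, with B3LYP-D3(BJ)/def2-SVP as the reference, M06-2X/6-31G(d)//B3LYP-D3(BJ)/def2-SVP gives a barrier, counted from the reactant at its lowest located minimum, that is 1.9 kcal/mol higher, in electronic energy in the gas phase. And the third: with B3LYP-D3(BJ)/def2-SVP as the reference, ωB97X-D/def2-SVP//B3LYP-D3(BJ)/def2-SVP gives a barrier, counted from the reactant at its lowest located minimum, that is 3.9 kcal/mol higher, in electronic energy in the gas phase.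

Does a continuum medium move the count? Look at acetonitrile: going from the gas phase to a conductor-like polarizable continuum model of acetonitrile at B3LYP-D3(BJ)/def2-SVP, in electronic energy, moves the barrier, counted from the reactant at its lowest located minimum, by 0.1 kcal/mol: the two values count as about the same. And going from the gas phase to the SMD (solvation model based on density) continuum model of acetonitrile at B3LYP-D3(BJ)/def2-SVP, in electronic energy, moves the barrier, counted from the reactant at its lowest located minimum, by 0.1 kcal/mol: the two values count as about the same. Turn to toluene: going from the gas phase to a conductor-like polarizable continuum model of toluene at B3LYP-D3(BJ)/def2-SVP, in electronic energy, moves the barrier, counted from the reactant at its lowest located minimum, by 0.1 kcal/mol: the two values count as about the same. And going from the gas phase to the SMD (solvation model based on density) continuum model of toluene at B3LYP-D3(BJ)/def2-SVP, in electronic energy, moves the barrier, counted from the reactant at its lowest located minimum, by 0.0 kcal/mol: the two values count as about the same.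

Where does the step lead? The step has a reaction energy of -43.4 kcal/mol in electronic energy between the minima at the two ends of the path at ωB97M-V/def2-TZVP//B3LYP-D3(BJ)/def2-SVP in the gas phase. It also has a reaction energy of -41.4 kcal/mol in electronic energy between the minima at the two ends of the path at B3LYP-D3(BJ)/def2-SVP in the gas phase.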